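We start with what the forecaster had in front of it: the structures, the bonds that change, the level and the medium, and nothing from the calculation itself. It could see which atoms are joined to which. It could see no energy, no distance and no charge. So let us put the same drawing on the board and stand where it stood: `N#Cc1cccc([C:8]#[C:5][CH2:7][O:1][CH:2]=[CH2:3])c1>>N#Cc1cccc([C:8]([CH2:3][CH:2]=[O:1])=[C:5]=[CH2:7])c1`.

As drawn, from left to right, this step is a propargyl Claisen-type [3,3]-sigmatropic rearrangement to an allene.

Let us read the left side slowly. C7 is a methylene carbon that carries O1, and O1 carries the vinyl group made of C2 and C3. On its other side C7 is joined to C5, and C5 is triple-bonded to C8. C8 sits on the benzene ring, and the cyano group stands meta to it. Now the right side. The new bond C3-C8 forms and O1-C7 breaks. C2-O1 rises to a double bond, which gives the carbonyl, and C3-C2 drops to a single bond. C7-C5 rises to a double bond, and the triple bond C5-C8 becomes a double bond. The six atoms C3, C2, O1, C7, C5 and C8 make up the ring of the transition state.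

From here on we follow the forecaster's thinking. The forecaster reasoned that the barrier would be the cost of stretching the carbon-oxygen bond and reorganising the pi system, offset by the gain from the partial carbon-carbon bond and the emerging carbonyl. It reasoned that the aryl ring on C8 should stabilise the radical-like or partially charged character developing there. It also reasoned that a cyano group out of conjugation with C8 would neither speed nor slow the step much. The linear alkyne would have to bend toward the allene, and the forecaster thought that this would push the barrier up somewhat. The forecaster weighed the aryl help against the alkyne geometry to reach one figure for the barrier. It expected the carbon-oxygen bond to be stretched and the carbon-carbon bond to be still long, with a figure for each. The forecaster expected both partial bonds to stand away from their final values, and it concluded that the transition state should be neither early nor late but central.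

Now we turn to the calculation, and to the height of the climb. Barriers are counted from the minimum at the reactant end of the path; unless something else is named they are given in electronic energy, in the gas phase, at ωB97X-D/def2-TZVP//B3LYP-D3(BJ)/def2-SVP. For this step the calculation gives a 33.1 kcal/mol barrier in electronic energy above the minimum at the reactant end of the path at ωB97X-D/def2-TZVP//B3LYP-D3(BJ)/def2-SVP in the gas phase. The blind forecast of 29.0 kcal/mol for the barrier in electronic energy above the minimum at the reactant end of the path at ωB97X-D/def2-TZVP//B3LYP-D3(BJ)/def2-SVP in the gas phase was 4.1 kcal/mol too low. Over the whole step we have a reaction energy of -22.3 kcal/mol in electronic energy between the minima at the two ends of the path at ωB97X-D/def2-TZVP//B3LYP-D3(BJ)/def2-SVP in the gas phase.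

What does the path look like between its two ends? The path has a single stage. The saddle point carries a single imaginary frequency of 517i cm-1. Of the stretching of the two forming and breaking bonds in the imaginary mode, O1-C7 makes up 58%.

Let us take the bond that breaks. In the optimised reactant we find an O1-C7 distance of 1.42 Å at the reactant end of the path. The saddle point has an O1-C7 distance of 1.83 Å at the transition state. The forecast of 1.95 Å for O1-C7 was 0.12 Å too long, which counts as a hit.

Next comes the bond that forms. The computed product has a C3-C8 distance of 1.52 Å at the product end of the path. At the saddle point we read a C3-C8 distance of 2.22 Å at the transition state. The forecast of 2.25 Å for C3-C8 was 0.03 Å too long, which counts as a hit.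

Lengths are one measure, and electrons give us another. For those, the charges are IAO charges and the bond orders are of Wiberg's kind, in the IAO basis, at B3LYP-D3(BJ)/def2-SVP. Let us walk around the ring. The saddle point has C2-O1 with a bond order of 1.37 at the transition state and C7-C5 with a bond order of 1.39. On the two remaining ring bonds it has C3-C2 with a bond order of 1.50 and C5-C8 with a bond order of 2.32. For the charges, we set a charge of -0.32 e on O1 at the reactant end of the path beside a charge of -0.39 e on O1 at the transition state. We do the same on the methylene carbon, with a charge of -0.05 e on C7 at the reactant end of the path beside a charge of -0.12 e on C7 at the transition state.

That leaves the question of how far the two reacting bonds have come. O1-C7 has made 48% of its change in bond order, and C3-C8 has made 33% of its change in bond order. On average the two forming and breaking bonds stand at 41% of their change in bond order, and the calculation has a synchronicity of 0.82 at the transition state. The blind forecast that the transition state would be central holds: the transition state is central.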